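The bonds to be made and broken stand in the reaction as drawn, `[H]/N=C(/C)[C:5](=O)[C:2](=[O:6])[NH:9]C>>[O+:6]#[C-:2].[H]/N=C(/C)[C:5](=O)[NH:9]C`. N9-C5 forms, while C5-C2 and N9-C2 break. C2-O6 goes from the double bond of the left side to the triple bond of carbon monoxide on the right. The carbonyl carbon C2 is thus lifted out of the chain, with its oxygen, and N9 ends up bonded to C5.

Where does the geometry of this step come from? The saddle point and the minima on both sides were optimised at B3LYP-D3(BJ)/def2-SVP. At the saddle point, three of the four labelled atoms form a ring, and a bond that changes lies outside it.

How high is that saddle point at the level of its own geometry? Unless something else is named, an energy here is an electronic energy at B3LYP-D3(BJ)/def2-SVP in the gas phase, and a barrier is counted from the minimum at the reactant end of the path. The calculation gives the step a barrier of 68.8 kcal/mol in electronic energy above the minimum at the reactant end of the path at B3LYP-D3(BJ)/def2-SVP in the gas phase.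

And what separates the two ends of the path? Here the computed value is a 12.8 kcal/mol reaction energy in electronic energy between the minima at the two ends of the path at B3LYP-D3(BJ)/def2-SVP in the gas phase.

Two questions stay open: what does each further level make of these same structures, and how large is each shift? Every further level is a single point on the geometries already in hand.

What does B3LYP/def2-SVP give? For the saddle point it yields a barrier of 70.1 kcal/mol in electronic energy above the minimum at the reactant end of the path at B3LYP/def2-SVP//B3LYP-D3(BJ)/def2-SVP in the gas phase. For the two ends it yields a 13.5 kcal/mol reaction energy in electronic energy between the minima at the two ends of the path at B3LYP/def2-SVP//B3LYP-D3(BJ)/def2-SVP in the gas phase.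

What part does the dispersion term play in the barrier? At B3LYP-D3(BJ)/def2-SVP, in electronic energy, the D3(BJ) dispersion term lowers the barrier, counted from the minimum at the reactant end of the path, by 1.3 kcal/mol.

Next comes M06-2X/def2-TZVP, a change of functional and of basis set at once. The saddle point now stands at a barrier of 66.7 kcal/mol in electronic energy above the minimum at the reactant end of the path at M06-2X/def2-TZVP//B3LYP-D3(BJ)/def2-SVP in the gas phase. The two ends are separated by a 5.6 kcal/mol reaction energy in electronic energy between the minima at the two ends of the path at M06-2X/def2-TZVP//B3LYP-D3(BJ)/def2-SVP in the gas phase. As for the shift against the level of the geometry, in electronic energy in the gas phase, the change from B3LYP-D3(BJ)/def2-SVP to M06-2X/def2-TZVP//B3LYP-D3(BJ)/def2-SVP lowers the barrier, counted from the minimum at the reactant end of the path, by 2.1 kcal/mol.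

What, finally, does ωB97M-V/def2-TZVP give? The calculation assigns the step a barrier of 66.4 kcal/mol in electronic energy above the minimum at the reactant end of the path at ωB97M-V/def2-TZVP//B3LYP-D3(BJ)/def2-SVP in the gas phase. Its two ends are separated by a 5.0 kcal/mol reaction energy in electronic energy between the minima at the two ends of the path at ωB97M-V/def2-TZVP//B3LYP-D3(BJ)/def2-SVP in the gas phase. Set against the level of the geometry, in electronic energy in the gas phase, the change from B3LYP-D3(BJ)/def2-SVP to ωB97M-V/def2-TZVP//B3LYP-D3(BJ)/def2-SVP lowers the barrier, counted from the minimum at the reactant end of the path, by 2.4 kcal/mol.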